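How much does the barrier of this ketene step depend on what surrounds the reacting pair?

Let us begin with what is drawn, and take the whole reaction in view: `O=[C:9]=[CH:6]C(F)(F)F.C1CO[CH:3]=[CH:8]C1>>O=[C:9]1[C@H:6](C(F)(F)F)[C@@H:3]2OCCC[C@H:8]12`. On the left stands a ketene. Its carbon C9 carries the oxygen through one double bond and is joined to C6 through a second double bond, and C6 bears one hydrogen and the trifluoromethyl group. Its partner is a six-membered ring that holds one oxygen, three methylene groups and one carbon-carbon double bond, the one between C3 and C8. C3 sits next to the ring oxygen and bears one hydrogen. C8 also bears one hydrogen, and its other neighbour in the ring is a methylene group.

Now read across to the right. The product holds a four-membered ring made of C9, C6, C3 and C8. C9 is now a ketone carbon with its oxygen still in place, and C6 still bears the trifluoromethyl group. The six-membered ring survives whole, with its oxygen on C3, and it shares one edge with the new four-membered ring, the bond between C3 and C8. The drawing of the product also fixes three stereocentres, at C6, C3 and C8.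

Counting bonds tells you what the step has to do. Two bonds form. C6-C3 links the carbon with the trifluoromethyl group to the carbon next to the ring oxygen, and C9-C8 links the ketene's central carbon to the other carbon of the ring's double bond. Each new bond joins one atom of the ketene to one atom of the ring partner. All of this happens in one step, across one saddle point, and the question is how high that saddle point stands.

Each number in a solvent rests on single points at the gas-phase geometries, in electronic energy at B3LYP-D3(BJ)/def2-SVP, and is set against the gas phase; the barrier is counted from the complex of the two partners; up to 0.5 kcal/mol counts as about the same.

The calculation gives this step a barrier of 13.4 kcal/mol in the gas phase.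

In the conductor-like model acetonitrile lowers the barrier by 7.8 kcal/mol and toluene lowers it by 4.0 kcal/mol.

In SMD acetonitrile lowers the barrier by 8.2 kcal/mol and toluene lowers it by 3.9 kcal/mol.

The conductor-like model and SMD lie within 0.5 kcal/mol of each other in the barrier, for each solvent.

By charge is meant the IAO charge.

The labelled atoms are C9 and C6 of the ketene and C3 and C8 of the ring partner as drawn: C6-C3 and C9-C8 form between them, C6-C9 drops to a single bond, and C8-C3 drops to a single bond.

Signs aside, the labelled atoms bear about as much charge at the transition state as at the reactant end of the path.

In every 100 steps computed alike whose labelled atoms bear about as much charge, signs aside, at the transition state, acetonitrile in the conductor-like model lowers the barrier in 54, raises it in 13 and leaves it about the same in 33: this step belongs to the 54 with the lower barrier; in SMD acetonitrile lowers this step's barrier.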